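Let us begin with what the forecaster had in front of it: the structures, the bonds that change, the level and the medium. It had no number from any calculation, neither an energy nor a geometry of the saddle point. We put the step on the board: `CCOC(=O)[C:6]1=[C:2](C)[CH2:8][C:4](=[O:7])[CH2:9]1>>CCOC(=O)[C:6]([C:2](C)=[CH2:8])=[CH2:9].[C-:4]#[O+:7]`.

Read the left side slowly. It is a ring of five atoms. C4 carries the carbonyl oxygen O7, and the methylene carbons C8 and C9 flank it. C6 and C2 share the ring double bond, with the ester group on C6 and the methyl group on C2. On the right side, C4 and O7 leave as carbon monoxide, and an open chain remains with C8 and C9 as methylene ends. So C8-C4 and C9-C4 break, C8-C2 and C6-C9 rise to double bonds, C4-O7 rises to a triple bond, and C2-C6 drops to a single bond. As drawn, from left to right, this step is a cheletropic loss of carbon monoxide from a cyclic ketone to a diene.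

How high should the pass be? The forecaster reasoned that the barrier would be set mainly by the cost of stretching two carbon-carbon single bonds. It assumed that opening this ring would repay nothing of that cost. The forecaster thought that the conjugation gained in the product should lower the barrier somewhat.

At the saddle point, both breaking bonds would be stretched and unequal. The forecaster reasoned, mistakenly, that the ester group on C6 would stabilise electron deficiency or radical character developing at C9; an ester withdraws electrons, and this one sits on the middle carbon of the allyl unit, where a radical at C9 cannot spread into it. The forecaster expected C9-C4 to be the longer bond and C8-C4 the shorter one. The forecaster judged the step endothermic with the carbon monoxide weakly held at the saddle point. It concluded that the transition state would stand in the middle of the path.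

Now we open the calculation, and the question of height comes first. The level is ωB97M-V/def2-TZVP//B3LYP-D3(BJ)/def2-SVP in the gas phase and the energies are given in electronic energy, unless something else is named; a barrier is counted from the reactant at its lowest located minimum. For the climb from the reactant, the calculation gives a barrier of 57.7 kcal/mol in electronic energy above the reactant at its lowest located minimum at ωB97M-V/def2-TZVP//B3LYP-D3(BJ)/def2-SVP in the gas phase. The blind forecast of 48.0 kcal/mol for the barrier in electronic energy above the reactant at its lowest located minimum at ωB97M-V/def2-TZVP//B3LYP-D3(BJ)/def2-SVP in the gas phase was 9.7 kcal/mol too low.

What kind of saddle do we have on the board? The optimised structure of the transition state has a single imaginary frequency of 488i cm-1, and the path runs in one stage.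

Let us take the two ring bonds at C4 one at a time. C8 is the methylene carbon beside C2, which bears the methyl group. The stretch on this side begins with C8-C4 measuring 1.53 Å at the reactant end of the path and arrives at C8-C4 measuring 2.25 Å at the transition state. The forecast of 2.15 Å for C8-C4 was 0.10 Å too short, which counts as a hit.

C9 is the methylene carbon beside C6, which bears the ester group. On this side, the calculation has C9-C4 measuring 1.53 Å at the reactant end of the path, then C9-C4 measuring 2.04 Å at the transition state. The forecast of 2.28 Å for C9-C4 was 0.24 Å too long.

How is the motion at the top shared out? C8-C4 makes up 37% of the stretching of the two breaking bonds in the imaginary mode, and C9-C4 makes up 63% of the stretching of the two breaking bonds in the imaginary mode.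

We fix our terms for what comes next. The bond orders are of Wiberg's kind, in the IAO basis and the charges are IAO charges, at B3LYP-D3(BJ)/def2-SVP. At the transition state, the calculation has C8-C4 with a bond order of 0.33 at the transition state and C9-C4 with a bond order of 0.45. Along the carbon chain of the coming diene, the transition state shows C8-C2 with a bond order of 1.48, C6-C9 with a bond order of 1.36 and C2-C6 with a bond order of 1.30. The departing carbonyl has C4-O7 with a bond order of 2.27. Its carbon, in the calculation, is C4 with a charge of 0.39 e at the reactant end of the path, then C4 with a charge of 0.22 e at the transition state.

How far along the path does all of this stand? C8-C4 has covered 66% of the way to its product bond order, and C9-C4 has covered 54% of the way to its product bond order. On average the two breaking bonds stand at 60% of their change in bond order. Alongside these comes a synchronicity of 0.90 at the transition state. The blind forecast that the transition state would be central does not hold: the transition state is late.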